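`C[c:1]1o[cH:7][c:5](O)[c:4]1O`

One bond has to be made: C1-C7 forms, joining the two ring carbons that flank the ring oxygen. No bond is broken outright. In the drawn structures C4-C1 drops to a single bond, C4-C5 rises to a double bond, and C5-C7 drops to a single bond.

What does that do to the skeleton? The reactant `C[c:1]1o[cH:7][c:5](O)[c:4]1O` is a five-membered ring of four carbons and one oxygen, with a methyl group on C1 and hydroxyl groups on C4 and C5. In the product `C[C:1]12O[CH:7]1[C:5](O)=[C:4]2O` the new bond divides this ring in two. C1, C7 and the oxygen make a three-membered ring; C1, C4, C5 and C7 make a four-membered ring that holds the one remaining double bond. The two hydroxyl groups stay where they were, now at the two ends of that double bond.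

At which level were the structures found? The saddle point and the minima on both sides of it were optimised at B3LYP-D3(BJ)/def2-SVP in the gas phase. Every other level named below is a single point on those structures.

How is an energy to be read in what comes next? The convention is this: unless something else is named, an energy here is an electronic energy at B3LYP-D3(BJ)/def2-SVP in the gas phase, and a barrier is counted from the minimum at the reactant end of the path.

How high is the barrier for closing C1-C7, and what does each of the other levels give for it? For this step, keeping the structures of the saddle point and of the minima on both sides as B3LYP-D3(BJ)/def2-SVP gave them, the barrier in electronic energy above the minimum at the reactant end of the path in the gas phase is 95.0 kcal/mol at B3LYP-D3(BJ)/def2-SVP, 94.9 kcal/mol at B3LYP/def2-SVP, 94.5 kcal/mol at M06-2X/def2-TZVP and 92.2 kcal/mol at ωB97M-V/def2-TZVP.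

What separates the two ends of the path? At the level of the geometries the calculation finds a 60.7 kcal/mol reaction energy in electronic energy between the minima at the two ends of the path at B3LYP-D3(BJ)/def2-SVP in the gas phase. Without the dispersion term the same structures give a 60.2 kcal/mol reaction energy in electronic energy between the minima at the two ends of the path at B3LYP/def2-SVP//B3LYP-D3(BJ)/def2-SVP in the gas phase. The next level yields a 55.8 kcal/mol reaction energy in electronic energy between the minima at the two ends of the path at M06-2X/def2-TZVP//B3LYP-D3(BJ)/def2-SVP in the gas phase. The remaining one has a 54.7 kcal/mol reaction energy in electronic energy between the minima at the two ends of the path at ωB97M-V/def2-TZVP//B3LYP-D3(BJ)/def2-SVP in the gas phase.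

By how much does each level shift the barrier against the value at the geometries' own level? Taking the levels in the same order, in electronic energy in the gas phase, the change from B3LYP-D3(BJ)/def2-SVP to B3LYP/def2-SVP//B3LYP-D3(BJ)/def2-SVP moves the barrier, counted from the minimum at the reactant end of the path, by 0.1 kcal/mol, which counts as about the same. Then, in electronic energy in the gas phase, the change from B3LYP-D3(BJ)/def2-SVP to M06-2X/def2-TZVP//B3LYP-D3(BJ)/def2-SVP moves the barrier, counted from the minimum at the reactant end of the path, by 0.5 kcal/mol, which counts as about the same. Finally, in electronic energy in the gas phase, the change from B3LYP-D3(BJ)/def2-SVP to ωB97M-V/def2-TZVP//B3LYP-D3(BJ)/def2-SVP lowers the barrier, counted from the minimum at the reactant end of the path, by 2.8 kcal/mol.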